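I start with the drawing: `n1c2c(-c3occc3)nc[n:8]c2n(c1)Cc1ccc(cc1)F.C=C[CH2:3][Br:7]>>n1(cnc2c1[n+:8](cnc2-c1occc1)[CH2:3]C=C)Cc1ccc(cc1)F.[Br-:7]`. C3 carries Br7 and stands next to the vinyl group. N8 is a ring nitrogen between a ring carbon bearing one hydrogen and a fusion carbon. That fusion carbon bears the ring nitrogen that holds the fluorobenzyl group. The furan ring sits on the same ring as N8, and the second nitrogen of that ring stands between the furan-bearing carbon and the hydrogen-bearing neighbour of N8. N8-C3 forms. C3-Br7 breaks. In the product N8 carries a formal positive charge and the bromine is a bromide ion. The step is a displacement of halide from an alkyl halide by a pyridine-type nitrogen.

What, then, is the barrier of this one step? How high is it? Which kind of energy do I quote, and from which zero do I count? Do those choices change the figure, and by how much?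

I fix the convention: numbers mean gas-phase electronic energy, counted from the isolated molecules, where nothing else is named. OrbMol v2 (a neural network potential) supplied both geometries and energies.

I take the bare electronic energy first. The calculation returns a 27.8 kcal/mol barrier above the isolated molecules, in electronic energy. The path began from one initial conformer.

Free energy comes next, with low modes treated after Grimme. That treatment scores each vibration between an oscillator and a free rotor, and the softer the vibration, the closer to the rotor. Free energy (low modes after Grimme, 1 atm and 298 K) instead of electronic energy raises the barrier counted from the separate molecules by 14.3 kcal/mol. The step now carries a 42.1 kcal/mol barrier above the separated molecules, in free energy.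

Now the zero. From where do I count? Beside the separated molecules there is the bound pair of partners. From the two partners' complex the electronic barrier is 6.6 kcal/mol higher than from the separated molecules. I write that figure down as a 34.4 kcal/mol barrier above the partners' complex, in electronic energy. For free energy I note a 35.2 kcal/mol barrier above the partners' complex, in free energy. The potential stands in for ωB97M-V with def2-TZVPD.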